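A forecaster was given the structures of the reaction, the bonds that change, the level, the medium and the question asked, and no number of the calculation. The reaction as drawn is `COC(=O)[c:3]1oc(=O)[cH:2][cH:8][cH:5]1.OC[C:4]#[CH:7]>>COC(=O)[C@@:3]12OC(=O)[C@@H:2]([CH:8]=[CH:5]1)[CH:7]=[C:4]2CO`. The step drawn here, read from left to right, is a Diels-Alder reaction of a 2-pyrone with an alkyne. Partner A is `COC(=O)[c:3]1[cH:5][cH:8][cH:2]c(=O)o1`, which bears C2, C3, C5 and C8, and partner B is `[CH:7]#[C:4]CO`, which bears C4 and C7.

The ring of partner A has six atoms, five carbons and one oxygen. C3 carries the ester group and is bonded to the ring oxygen, and C2 is bonded to the lactone carbonyl carbon. C5 and C8 lie between these two, so the ring carbons run C3, C5, C8, C2. Partner B ends in a triple bond between C4 and C7, where C7 bears a hydrogen and C4 bears the hydroxymethyl group. Two bonds form, C2-C7 and C3-C4, and they join the ends of that four-carbon run to the two alkyne carbons. In the drawn product, C2 and C3 are the bridgeheads of a bicyclic lactone, C8 and C5 are joined by a double bond, and C7 and C4 are joined by another.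

The forecaster reasoned that the substituents would decide the lengths of the two forming bonds. It thought that the ester group would pull electron density out of C3. It also judged that the ester group and the hydroxymethyl group would obstruct the approach of C3 to C4. C2 and C7 were expected to meet freely, an unsubstituted ring carbon facing the bare terminal alkyne carbon. From this the forecaster inferred that C2-C7 would be the shorter bond at the transition state and that C3-C4 would be clearly longer. Both distances should lie in the usual range for a cycloaddition. The forecaster concluded that the transition state would therefore sit midway between reactants and product. For the barrier, the forecaster argued that an alkyne would be rigid and less polarizable than an alkene. It reasoned that the lactone ring would have to surrender a stabilisation of its own. It judged that an electron-poor ring and a nearly neutral alkyne would match poorly. All three points should push the barrier above that of an activated diene meeting an alkene.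

Now to the calculation. What follows is electronic energy at ωB97M-V/def2-TZVP on geometries from B3LYP-D3(BJ)/def2-SVP in the gas phase wherever nothing else is named, with each barrier counted from the separated molecules. The path runs in one stage. The balance of the whole step comes to a -40.4 kcal/mol reaction energy in electronic energy between the separate, relaxed molecules of the two sides at ωB97M-V/def2-TZVP//B3LYP-D3(BJ)/def2-SVP in the gas phase. For the height of the saddle point, the barrier in electronic energy above the separated molecules in the gas phase, always with the saddle point and the minima on both sides as optimised at B3LYP-D3(BJ)/def2-SVP, comes to 13.6 kcal/mol at B3LYP-D3(BJ)/def2-SVP, 11.2 kcal/mol at PBE0-D3(BJ)/def2-SVP, 21.1 kcal/mol at ωB97X-D/6-311+G(d,p), 17.7 kcal/mol at ωB97X-D/def2-SVP and 19.6 kcal/mol at ωB97M-V/def2-TZVP. The blind forecast of 27.0 kcal/mol for the barrier in electronic energy above the separated molecules at ωB97M-V/def2-TZVP//B3LYP-D3(BJ)/def2-SVP in the gas phase lies 7.4 kcal/mol over the calculated value.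

The geometry of the saddle point comes next. The optimised structure has C2-C7 measuring 2.14 Å at the transition state. The forecast of 2.18 Å for C2-C7 is 0.04 Å longer than the calculated value and counts as a hit. The other forming bond appears as C3-C4 measuring 2.32 Å. The forecast of 2.48 Å for C3-C4 is 0.16 Å longer than the calculated value. The path ends with C2-C7 measuring 1.52 Å at the product end of the path and C3-C4 measuring 1.54 Å.

The charges are IAO charges and the bond orders are of Wiberg's kind, in the IAO basis, at B3LYP-D3(BJ)/def2-SVP. How far has the electronic structure moved at the saddle point? The two new bonds stand at a C2-C7 bond order of 0.38 at the transition state and a C3-C4 bond order of 0.29. The ring of partner A shows a C8-C5 bond order of 1.46, a C2-C8 bond order of 1.36 and a C5-C3 bond order of 1.35. The alkyne unit of partner B shows a C7-C4 bond order of 2.44. C2-C7 has made 38% of its change in bond order, and C3-C4 has made 31% of its change in bond order. The two forming bonds have made 34% of their change in bond order on average, with a synchronicity of 0.89 at the transition state. The blind forecast that the transition state would be central does not hold: this is an early transition state.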